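`C=C[N:3]=[N+:9]=[N-:1].COC(=O)CC[C:4]#[CH:2]>>C=C[n:3]1[n:9][n:1][cH:2][c:4]1CCC(=O)OC`

`C=C[N:3]=[N+:9]=[N-:1].CCOC(=O)C[C:4]#[CH:2]>>C=C[n:3]1[n:9][n:1][cH:2][c:4]1CC(=O)OCC`

The pair shown is made of two reactions of a single class: from left to right as drawn, a 1,3-dipolar cycloaddition of an azide to an alkyne each time.

The azide on the left-hand side is the same molecule in both reactions: a chain of three nitrogens, N3, N9 and N1, with a vinyl group on N3. Beside it stands a terminal alkyne, with hydrogen on C2 and a carbon chain ending in an ester on C4; this partner is where the (methoxycarbonyl)methyl member and the ethoxycarbonyl member part. The right-hand side of each reaction is a single molecule built on a five-membered triazole ring of three nitrogens and two carbons. N3-C4 and N1-C2 are the two new bonds, present on the right-hand side and absent on the left, and they close that ring. No bond between two atoms is gone; C4-C2, a triple bond on the left-hand side, is a ring bond on the right-hand side. The changed group stands on the methylene carbon attached to C4: it is (methoxycarbonyl)methyl in the (methoxycarbonyl)methyl member and ethoxycarbonyl in the ethoxycarbonyl member. That methylene carbon lies between the group and C4 on both sides of each reaction, where C4 is an alkyne carbon on the left and a ring carbon on the right.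

At neither level is a structure relaxed again: reactants and products stand as optimised at B3LYP-D3(BJ)/def2-SVP; both reaction energies are defined alike: the difference between the separate, relaxed molecules of the two sides, with the left-hand side subtracted; only the level changes; the reaction energies stay electronic and in the gas phase; lower means further towards the negative; at 1.0 kcal/mol or less apart, two reaction energies are too close to call. The (methoxycarbonyl)methyl member has a reaction energy of -68.3 kcal/mol at M06-2X/def2-TZVP, the ethoxycarbonyl member one of -70.0 kcal/mol; the two differ by 1.7 kcal/mol, with the ethoxycarbonyl member the lower. The reaction energies at ωB97M-V/def2-TZVP are -72.0 kcal/mol (the (methoxycarbonyl)methyl member) and -73.6 kcal/mol (the ethoxycarbonyl member): a difference of 1.6 kcal/mol, and the ethoxycarbonyl member lies lower. The ethoxycarbonyl member's reaction energy less the (methoxycarbonyl)methyl member's equals the energy of an exchange on paper, in which the ethoxycarbonyl member's reaction runs forwards and the (methoxycarbonyl)methyl member's backwards. From M06-2X/def2-TZVP to ωB97M-V/def2-TZVP, -3.7 kcal/mol is the shift of the (methoxycarbonyl)methyl member's reaction energy and -3.6 kcal/mol that of the ethoxycarbonyl member's; with its sign, the difference is -1.7 kcal/mol before and -1.6 kcal/mol after the change, 0.1 kcal/mol apart. For this class the count runs over 420 pairs, which draw on 327 reactions: by size, reaction energies shift by 3.4 kcal/mol in the median and differences change by 0.2 kcal/mol; eight in ten differences change by no more than 0.4 kcal/mol; of 291 pairs with a lower member at M06-2X/def2-TZVP, that member is still the lower at ωB97M-V/def2-TZVP in 268, the other one in none, and the call is too close in 23; this pair was itself counted. If the pair is a new one of this class, the difference at M06-2X/def2-TZVP serves as the estimate at ωB97M-V/def2-TZVP, to within 0.4 kcal/mol eight times out of ten; of the 291 ranked pairs the ranking survives in 268; for a single reaction energy the median shift is 3.4 kcal/mol, two times the difference's 0.2 kcal/mol or more; whether either level is right in itself, these counts do not say. For this pair the rule is off by 0.1 kcal/mol, a miss within the 0.4 kcal/mol that covers eight pairs in ten; and the ethoxycarbonyl member keeps the lower reaction energy from M06-2X/def2-TZVP to ωB97M-V/def2-TZVP.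

How often such an estimate holds was counted on some computed cases of the class; for further cases it may hold less often.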